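In `c1ccc([C@@H:4]2[C:2](c3ncco3)=[CH:8][CH2:3][N:7]=[N:1]2)cc1>>c1ccc(/[CH:4]=[C:2](/c2ncco2)[CH:8]=[CH2:3])cc1.[N:1]#[N:7]`, a phenyl group and one hydrogen sit on C4, the stereogenic carbon of the reactant, and C4 is joined to N1. Its neighbour C2 bears an oxazole ring, attached through the ring carbon that lies between the oxazole nitrogen and oxygen. C8, joined to C2 by the carbon-carbon double bond of the reactant, bears one hydrogen, and C3 beyond it is a methylene carbon joined to N7. The reactant is a single ring of six atoms, four carbons and two neighbouring nitrogens joined by a double bond. No further group stands on this ring.

Two bonds break, C4-N1 and C3-N7, and the ring opens at the two carbons that hold the nitrogen pair. The pair leaves as dinitrogen, and N7-N1 rises to a triple bond. In the carbon chain that remains, C4-C2 rises to a double bond, C8-C3 rises to a double bond, and C2-C8 drops to a single bond. The new product is an open chain of four carbons with a double bond at each end, C4 now a doubly bonded carbon carrying the phenyl group and C3 a terminal methylene.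

42 reactions that we have computed ourselves make up a card (the numbers of one class's reactions, counted together) of this reaction's class: each is, as drawn, a retro-Diels-Alder loss of dinitrogen from a 3,6-dihydropyridazine to a diene; they all start from a 3,6-dihydropyridazine with groups beside nitrogen and on the double bond; the card takes, of each reaction, the path that forms the new stereogenic double bond in the (E) form. All energies here are electronic, at ωB97M-V/def2-TZVP//B3LYP-D3(BJ)/def2-SVP in the gas phase, and a barrier is measured from the minimum at the reactant end of the path. The barriers on the card centre on a median of 12.5 kcal/mol and, for eight of ten, stay between 9.9 kcal/mol and 16.7 kcal/mol. As an estimate for a member left out, the median of the others has a mean absolute error of 2.3 kcal/mol; for 45% of the members it lies within two kcal/mol. Estimated from the other members alone, this reaction's barrier is 12.3 kcal/mol. Calculated, this reaction's barrier is 13.1 kcal/mol. Held against the range that eight in ten of the card's barriers fill, this barrier lies inside it. Estimate and calculation lie 0.8 kcal/mol apart, the estimate too low; on the mean the card errs by 2.3 kcal/mol, so this miss is the smaller. For the two breaking bonds the card keeps two counts: one of the shorter and one of the longer in each reaction; at the saddle point, in eight of ten of the card's reactions the shorter breaking bond (C3-N7 here) measures between 1.66 Å and 1.85 Å; the card's estimate is 1.76 Å, the calculated length 1.80 Å; in eight of ten of the card's reactions the longer breaking bond (C4-N1 here) measures between 1.85 Å and 1.96 Å; the card's estimate is 1.89 Å, the calculated length 1.89 Å.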